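What did the forecaster think on seeing these two molecules side by side? The forecaster reasoned that the four reacting atoms would have to close a small ring, and it thought that such a ring should be costly for neutral molecules. Let me put the structures in front of you so that you can see what it was looking at.

The reactants are `[H]/[N:7]=[C:9](\C)N` and `C[O:5][CH2:1]C`, and the product is the single molecule `C[O:5][C@:9](C)(N)[NH:7][CH2:1]C`. Read the labels with me. In the ether, O5 is bonded to the methylene carbon C1. In the other reactant, N7 is doubly bonded to C9, and C9 also bears a methyl group and an amino group. In the product, C1-N7 is a new bond, O5-C9 is a new bond, and C1-O5 is lost. The double bond C9-N7 drops to a single bond. The atoms C1, O5, C9 and N7 make a ring of four at the saddle point.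

Now the rest of the forecast. The forecaster argued that nothing in either molecule is charged or activated. It mistook the attacking nitrogen for a weak nucleophile, though an amidine's imino nitrogen is a good neutral one, and it thought that the methylene carbon would be an unactivated primary centre. It reasoned that the departing methoxy oxygen would be poorly stabilised, and that this oxygen would also have to act as a nucleophile. From these reasons the forecaster concluded that the barrier should be beyond thermal reach. On the geometry, the forecaster pictured a displacement at saturated carbon with incoming and leaving groups arranged roughly symmetrically. It expected the breaking bond to be strongly stretched, and it expected the forming bond to nitrogen to be a touch longer since nitrogen was thought, on that mistaken premise, to be the weaker partner. With the bonds thought to be partly made and partly broken alike, the forecaster judged that the transition state would be central.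

What does the saddle point look like? The calculation gives C1-N7 at 2.15 Å and O5-C9 at 2.22 Å and C1-O5 at 2.22 Å at the transition state. The guess that the forming bond to nitrogen would be a touch longer than the breaking bond does not hold. Before you hear how much bonding these distances carry, a word on definitions: charges are IAO charges and bond orders are Wiberg bond orders in the IAO basis, at B3LYP-D3(BJ)/def2-SVP on the data set's geometries. The calculation finds a C1-N7 bond order of 0.40 at the transition state and a C1-O5 bond order of 0.39. For the bond from oxygen to the amidine carbon it finds an O5-C9 bond order of 0.16, and beside it a C9-N7 bond order of 1.49. How far has each bond come? On the bond that breaks: C1-O5 stands at 60% of its change in bond order. On the two new bonds: C1-N7 stands at 40% of its change in bond order, and O5-C9 stands at 18% of its change in bond order. On the average: the three forming and breaking bonds have made 39% of their change in bond order on average. The calculation also gives a synchronicity of 0.72 at the transition state.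

Where does the charge sit in the ring? The calculation puts a charge of -0.61 e on O5 at the transition state and a charge of 0.37 e on C9.

Now you need energies, and a convention for them: unless something else is named, an energy here is an electronic energy at B3LYP-D3/TZVP in the gas phase, and a barrier is counted from the separate reactants, each as the data set optimised it on its own. The RGD1 data set gives the energies, at B3LYP-D3/TZVP; ours, on the set's geometries, are the bond orders and charges, at B3LYP-D3(BJ)/def2-SVP; the set assigned the saddle point to this reaction with a trained classifier, and it reports no path followed from it at a DFT level. How high is the climb? The calculation gives a barrier in electronic energy at B3LYP-D3/TZVP in the gas phase (above the separate reactants, each as the data set optimised it on its own) that comes to 72.5 kcal/mol. For the two sides it gives a -5.4 kcal/mol reaction energy in electronic energy at B3LYP-D3/TZVP in the gas phase (between the molecules of the two sides, each as the data set optimised it on its own). For the way back it gives a 78.0 kcal/mol reverse barrier in electronic energy at B3LYP-D3/TZVP in the gas phase (above the product as the data set optimised it on its own).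

Take the verdicts one by one. On the barrier: the blind forecast of 52.0 kcal/mol for the barrier in electronic energy at B3LYP-D3/TZVP in the gas phase (above the separate reactants, each as the data set optimised it on its own) was 20.5 kcal/mol too low. On the new bond to nitrogen: the blind forecast of 2.05 Å for C1-N7 at the transition state was 0.10 Å too short, which counts as a hit. On the breaking bond: the forecast of 2.00 Å for C1-O5 was 0.22 Å too short. On the place of the saddle point: the blind forecast that the transition state would be central does not hold: this is an early transition state. A second calculation, at the more reliable ωB97M-V/def2-TZVP//B3LYP-D3(BJ)/def2-SVP and with each molecule at its lowest located minimum, gives this step a forward barrier of 79.7 kcal/mol.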